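`C=[C:8]1[O:6][C:2](=O)[C@@:4]1(C)COC(C)=O`

Let's start with the drawing, before any energy. The reactant is built on a four-membered ring. Going round it, you meet C8, O6, C2 and C4. C8 carries a methylene group outside the ring, and C2 carries a carbonyl oxygen. O6 therefore sits between those two carbons. C4 holds a methyl group and a methylene group bearing an acetate ester.

Here is the step as drawn: `C=[C:8]1[O:6][C:2](=O)[C@@:4]1(C)COC(C)=O>>C=[C:8]=[O:6].CC(=O)OC[C:4](C)=[C:2]=O`. As drawn, from left to right, this step is a [2+2] cycloreversion of a 4-alkylidene beta-lactone to two ketenes.

Which bonds change? C4-C8 breaks, and C2-O6 breaks. C4-C2 rises to a double bond, and so does O6-C8. The atoms C8 and O6 leave in the ketene `C=C=O`, while C4 and C2 end up in the ketene `CC(=O)OCC(C)=C=O`.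

How high is the saddle point between these two ends? What kind of energy are you quoting when you answer, and where does your count begin? Let's fix the convention first: barriers are counted from the reactant at its lowest located minimum; unless something else is named they are given in electronic energy, in the gas phase, at ωB97M-V/def2-TZVP//B3LYP-D3(BJ)/def2-SVP.

On that footing, the calculation finds a barrier in electronic energy above the reactant at its lowest located minimum at ωB97M-V/def2-TZVP//B3LYP-D3(BJ)/def2-SVP in the gas phase that comes to 46.4 kcal/mol. Is that the barrier? It is one correct number for this saddle point, and you can quote others.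

Zero-point energy is the vibrational energy that a molecule keeps even at absolute zero. With that term included, you have a barrier in electronic energy with zero-point energy above the reactant at its lowest located minimum at ωB97M-V/def2-TZVP//B3LYP-D3(BJ)/def2-SVP in the gas phase that comes to 43.8 kcal/mol.

What comes next? Enthalpy brings a barrier in enthalpy above the reactant at its lowest located minimum at ωB97M-V/def2-TZVP//B3LYP-D3(BJ)/def2-SVP in the gas phase that comes to 44.1 kcal/mol. Free energy brings a barrier in free energy (harmonic, 1 atm) above the reactant at its lowest located minimum at ωB97M-V/def2-TZVP//B3LYP-D3(BJ)/def2-SVP in the gas phase that comes to 43.6 kcal/mol.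

What about the low modes? Their treatment after Grimme gives a barrier in free energy (low modes after Grimme, 1 atm) above the reactant at its lowest located minimum at ωB97M-V/def2-TZVP//B3LYP-D3(BJ)/def2-SVP in the gas phase that comes to 43.7 kcal/mol.

And the standard state? Here you meet a barrier in free energy (harmonic, 1 M) above the reactant at its lowest located minimum at ωB97M-V/def2-TZVP//B3LYP-D3(BJ)/def2-SVP in the gas phase that comes to 43.6 kcal/mol. Its partner with the Grimme treatment is a barrier in free energy (low modes after Grimme, 1 M) above the reactant at its lowest located minimum at ωB97M-V/def2-TZVP//B3LYP-D3(BJ)/def2-SVP in the gas phase that comes to 43.7 kcal/mol.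

Now turn to the starting point of the count. The path of this step has a minimum of its own at the reactant end. From that zero, you get a barrier in electronic energy above the minimum at the reactant end of the path at ωB97M-V/def2-TZVP//B3LYP-D3(BJ)/def2-SVP in the gas phase that comes to 44.7 kcal/mol.

Where does the step lead? The step has a reaction energy of 25.7 kcal/mol in electronic energy between the minima at the two ends of the path at ωB97M-V/def2-TZVP//B3LYP-D3(BJ)/def2-SVP in the gas phase. The calculation gives a reaction energy of 24.3 kcal/mol in electronic energy between the minima at the two ends of the path at B3LYP-D3(BJ)/def2-SVP in the gas phase.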